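`F[C:3]F.C[C:4](C)=[CH:1]F`

Two fluorine atoms sit on C3, two methyl groups on C4, and one fluorine atom and one hydrogen atom on C1, in the reaction as drawn: `F[C:3]F.C[C:4](C)=[CH:1]F>>C[C:4]1(C)[C:3](F)(F)[C@H:1]1F`. As drawn, from left to right, this step is an addition of a singlet carbene to an alkene (cyclopropanation). The left side holds two molecules. One is difluorocarbene, `F[C:3]F`, in which C3 is bonded to its fluorine atoms alone. The other is a fluorinated alkene, `C[C:4](C)=[CH:1]F`, with its double bond between C4 and C1. The right side holds one molecule, the cyclopropane `C[C:4]1(C)[C@H:1](F)[C:3]1(F)F`, whose ring consists of C1, C3 and C4. Two new bonds appear on the product side, C3-C4 and C3-C1, and C3 is the atom common to both. C4-C1 drops to a single bond, and no bond is gone from the drawing. C3 now has four bonds, to two fluorine atoms, C4 and C1. The product is drawn with a defined configuration at C1.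

One set of geometries, optimised at B3LYP-D3(BJ)/def2-SVP, serves both levels; all energies are electronic energies in the gas phase; a reaction energy is the difference between the separate, relaxed molecules of the two sides. At B3LYP/def2-SVP this step's reaction energy is -45.9 kcal/mol; at B3LYP-D3(BJ)/def2-SVP it is -49.2 kcal/mol, a shift of -3.3 kcal/mol. Among the 134 steps counted for this class, shifts run from -7.1 kcal/mol to -3.4 kcal/mol in eight cases of ten, with a median of -4.2 kcal/mol; this step is among those counted and lies over that span. As to a further step of the class, the class's rule gives its reaction energy at B3LYP-D3(BJ)/def2-SVP as the one at B3LYP/def2-SVP less 4.2 kcal/mol, usually to within 2.9 kcal/mol, as far as that span reaches from the median; that margin is on the change of level alone. On this step: -45.9 kcal/mol less 4.2 kcal/mol gives -50.1 kcal/mol; the calculation at B3LYP-D3(BJ)/def2-SVP has -49.2 kcal/mol; 0.9 kcal/mol apart, inside the margin; a step beyond the span's end nearer the median can still lie inside the margin, which is the span's longer side.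

How often such an estimate holds was counted on some computed cases of the class; for further cases it may hold less often.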